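`C[CH:2]=[C:4]=O.N#Cc1cccc([CH:7]=[O:5])c1`

Two new bonds have to be made: C2-C7 forms between the two carbon partners, and C4-O5 forms between the central ketene carbon and the aldehyde oxygen. Two double bonds are given up along the way: C2-C4 drops to a single bond, and C7-O5 drops to a single bond. On one line, the reaction is `C[CH:2]=[C:4]=O.N#Cc1cccc([CH:7]=[O:5])c1>>C[C@H:2]1[C:4](=O)[O:5][C@H:7]1c1cccc(C#N)c1`.

The ketene is methylketene, `C[CH:2]=[C:4]=O`. Its three carbons form a short chain: a methyl group, then C2 with one hydrogen, then C4, which also carries the ketene oxygen as a double bond. So C2 has the methyl group on it, and C4 has no hydrogen at all.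

Its partner is a benzaldehyde with a cyano group on the ring, `N#Cc1cccc([CH:7]=[O:5])c1`. C7 is the aldehyde carbon. It carries one hydrogen and the benzene ring, and O5 is the aldehyde oxygen. The cyano group stands in the meta position, with one ring carbon between its point of attachment and that of the aldehyde group. It sits on none of the reacting atoms.

The product is a four-membered cyclic ester, `C[C@H]1C(=O)O[C@H]1c1cccc(C#N)c1`. With labels it reads `C[C@H:2]1[C:4](=O)[O:5][C@H:7]1c1cccc(C#N)c1`, and the ring runs C2, C4, O5, C7. The methyl group stays on C2, beside its hydrogen. The ketene oxygen stays on C4, which is now the carbonyl carbon of the ester. O5 is the ring oxygen. C7 keeps its hydrogen and the benzene ring, with the cyano group still in the meta position. The methyl group and the ring therefore end up on neighbouring ring carbons, C2 and C7, and both of these are drawn as stereocentres.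

As drawn, this reaction is a [2+2] cycloaddition of a ketene with a carbonyl compound to a beta-lactone; a card of that class is counted over 40 such reactions that we have computed ourselves, each with a path that joins its two ends; all of them pair a monosubstituted ketene with an aromatic aldehyde. At ωB97M-V/def2-TZVP//B3LYP-D3(BJ)/def2-SVP in the gas phase, all energies are electronic; a barrier counts from the separated molecules. The card's median barrier is 19.0 kcal/mol, and eight of ten of its barriers lie between 12.4 kcal/mol and 24.0 kcal/mol. As an estimate for a member left out, the median of the others has a mean absolute error of 3.7 kcal/mol; for 30% of the members it lies within two kcal/mol. Made without this reaction, the estimate is 19.0 kcal/mol. Computed for this reaction itself, the barrier is 24.0 kcal/mol. That lies at the upper edge of the span of the card's middle eight tenths. At 5.0 kcal/mol too low, the estimate's miss is larger than the card's mean error of 3.7 kcal/mol. At the saddle point, C2-C7 measures 2.45 Å to 2.60 Å in eight of ten of the card's reactions, 2.55 Å by the card's estimate and 2.45 Å in the calculation; C4-O5 measures 1.62 Å to 1.78 Å in eight of ten of the card's reactions, 1.70 Å by the card's estimate and 1.71 Å in the calculation. As judged by how far its bonds have changed, the saddle point is early.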